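Take the step as drawn, `C[C:8]1=[C:6](c2ccc(C(F)(F)F)cc2)[CH2:1]S[CH2:3]1>>C[c:8]1[c:6](-c2ccc(C(F)(F)F)cc2)[cH:1]s[cH:3]1.[H][H]`, and ask what sits on the reacting atoms. C1 and C3 are ring methylene carbons, both bonded to the sulfur, and each holds one of the hydrogens in question: H1 on C1 and H3 on C3. C1 is bonded to C6, which carries a phenyl ring with a para trifluoromethyl group. C3 is bonded to C8, which carries the methyl group. C6 and C8 share the one double bond of the five-membered ring.

As drawn, from left to right, this step is a loss of dihydrogen from a five-membered ring (a 1,4-elimination across the ring).

What has to change? H1-C1 and C3-H3 break, and H1-H3 forms. In the drawn product, C1-C6 and C8-C3 gain double-bond character, and C6-C8 drops to a single bond.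

A drawing carries no energy, and the sceptic needs two answers from the calculation. How high is the saddle point above the reactant, and what separates the two sides? Then comes a further question: what does each level give for them? The saddle point and the minima on both sides were optimised at B3LYP-D3(BJ)/def2-SVP; every other level here is a single point on those geometries.

Unless the sentence names something else, read every energy as electronic energy at B3LYP-D3(BJ)/def2-SVP in the gas phase and every barrier as measured from the reactant at its lowest located minimum.

For the height of the saddle point, the calculation gives a 59.3 kcal/mol barrier in electronic energy above the reactant at its lowest located minimum at B3LYP-D3(BJ)/def2-SVP in the gas phase. Between the two sides stands a reaction energy of 16.1 kcal/mol in electronic energy between the separate, relaxed molecules of the two sides at B3LYP-D3(BJ)/def2-SVP in the gas phase.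

What happens if only the basis set is exchanged? The step then carries a 59.4 kcal/mol barrier in electronic energy above the reactant at its lowest located minimum at B3LYP-D3(BJ)/def2-TZVP//B3LYP-D3(BJ)/def2-SVP in the gas phase, along with a reaction energy of 13.4 kcal/mol in electronic energy between the separate, relaxed molecules of the two sides at B3LYP-D3(BJ)/def2-TZVP//B3LYP-D3(BJ)/def2-SVP in the gas phase. From B3LYP-D3(BJ)/def2-SVP to B3LYP-D3(BJ)/def2-TZVP//B3LYP-D3(BJ)/def2-SVP the barrier, counted from the reactant at its lowest located minimum, moves by 0.1 kcal/mol: the two values count as about the same; both barriers are in electronic energy in the gas phase.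

What of another functional on that same basis set? Computed there are a 58.6 kcal/mol barrier in electronic energy above the reactant at its lowest located minimum at PBE0-D3(BJ)/def2-TZVP//B3LYP-D3(BJ)/def2-SVP in the gas phase and a reaction energy of 17.0 kcal/mol in electronic energy between the separate, relaxed molecules of the two sides at PBE0-D3(BJ)/def2-TZVP//B3LYP-D3(BJ)/def2-SVP in the gas phase. From B3LYP-D3(BJ)/def2-SVP to PBE0-D3(BJ)/def2-TZVP//B3LYP-D3(BJ)/def2-SVP the barrier, counted from the reactant at its lowest located minimum, moves by 0.7 kcal/mol: the two values count as about the same; both barriers are in electronic energy in the gas phase.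

One more functional on that basis set remains to be checked. It brings a 62.7 kcal/mol barrier in electronic energy above the reactant at its lowest located minimum at ωB97M-V/def2-TZVP//B3LYP-D3(BJ)/def2-SVP in the gas phase and a reaction energy of 16.4 kcal/mol in electronic energy between the separate, relaxed molecules of the two sides at ωB97M-V/def2-TZVP//B3LYP-D3(BJ)/def2-SVP in the gas phase. From B3LYP-D3(BJ)/def2-SVP to ωB97M-V/def2-TZVP//B3LYP-D3(BJ)/def2-SVP the barrier, counted from the reactant at its lowest located minimum, rises by 3.4 kcal/mol; both barriers are in electronic energy in the gas phase.

Two levels remain, and each differs from the geometry's own in both functional and basis set. What do they give? One of them yields a 65.7 kcal/mol barrier in electronic energy above the reactant at its lowest located minimum at ωB97X-D/6-311+G(d,p)//B3LYP-D3(BJ)/def2-SVP in the gas phase and a reaction energy of 19.8 kcal/mol in electronic energy between the separate, relaxed molecules of the two sides at ωB97X-D/6-311+G(d,p)//B3LYP-D3(BJ)/def2-SVP in the gas phase. From B3LYP-D3(BJ)/def2-SVP to ωB97X-D/6-311+G(d,p)//B3LYP-D3(BJ)/def2-SVP the barrier, counted from the reactant at its lowest located minimum, rises by 6.4 kcal/mol; both barriers are in electronic energy in the gas phase. The other yields a 66.8 kcal/mol barrier in electronic energy above the reactant at its lowest located minimum at M06-2X/6-31G(d)//B3LYP-D3(BJ)/def2-SVP in the gas phase and a reaction energy of 19.9 kcal/mol in electronic energy between the separate, relaxed molecules of the two sides at M06-2X/6-31G(d)//B3LYP-D3(BJ)/def2-SVP in the gas phase. From B3LYP-D3(BJ)/def2-SVP to M06-2X/6-31G(d)//B3LYP-D3(BJ)/def2-SVP the barrier, counted from the reactant at its lowest located minimum, rises by 7.5 kcal/mol; both barriers are in electronic energy in the gas phase.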